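In `CC([C:8](O)=[O:5])[CH2:4][CH:7](C)[OH:3]` a chain of carbon atoms links two oxygen-bearing groups. C7 carries a methyl group and the hydroxyl group made of O3 and H3. Its neighbour C4 is a methylene carbon. Beyond C4 comes a carbon with a methyl group, and this carbon bears the carboxylic acid group, whose carbon is C8 and whose carbonyl oxygen is O5.

What has to happen to reach `C[CH:7]=[O:3]` and `CC1[CH2:4][C:8]1(O)[OH:5]`? H3 leaves O3 and goes to O5, so O3-H3 breaks and O5-H3 forms. C7-C4 breaks, and C7-O3 rises to a double bond in the aldehyde that departs. C4-C8 forms, which closes a three-membered carbon ring, and C8-O5 drops to a single bond, so that C8 ends with two hydroxyl groups. At the transition state the reacting atoms form a ring of six atoms.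

What would one expect from the structures alone? The forecaster reasoned that the small ring and the loss of the acid carbonyl should make the step costly, with only the new aldehyde carbonyl as compensation. It reasoned that the products should therefore lie above the reactant, and that the transition state should then come late. The forecaster pictured C4 as still partly attached to C7 when it has to reach C8, so it expected the hydrogen transfer and the cleavage of C7-C4 to come before the closure of C4-C8. One saddle point was expected, but with two recognisable stages, cleavage and then ring closure. For the barrier, the forecaster judged a neutral six-centre hydrogen shift to be demanding already, and it expected the ring and the lost carbonyl to add to that.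

Two conventions are needed for the walk along the path. On energies: unless something else is named, an energy here is an electronic energy at B3LYP-D3(BJ)/def2-SVP in the gas phase, and a barrier is counted from the minimum at the reactant end of the path. On bonds: by bond order is meant the Wiberg bond order in the IAO basis.

Where do the four forming and breaking bonds stand at the reactant end of the stretch? In the calculation, at 2% of the stretch of the path in which the bonds change the electronic energy at B3LYP-D3(BJ)/def2-SVP in the gas phase is 16.1 kcal/mol above the minimum at the reactant end of the path, with C4-C8 at 2.33 Å (bond order 0.04), O5-H3 at 1.72 Å (0.08), C7-C4 at 1.59 Å (0.97), O3-H3 at 0.97 Å (0.79).

The next thing to look at is the other end, where H3 and C4 have their new partners. There, at 98% of that stretch the energy is 56.1 kcal/mol, with C4-C8 at 1.57 Å (bond order 0.86), O5-H3 at 0.99 Å (0.74), C7-C4 at 2.49 Å (0.06), O3-H3 at 1.62 Å (0.12).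

Where between these two points does the saddle point lie? According to the computed path, the transition state comes at 68% of the stretch of the path in which the bonds change. The blind forecast that the transition state would be late holds: judged by how far the bond changes have come, the transition state is late.

Do the changes fall into separate phases? On the shape of the path, the forecast that the path would run in two stages does not hold: along the path the bonds change in one stage.

What can be said of the two carbon-carbon bonds? For the one that breaks, C7-C4 is half changed at 64% of the stretch of the path in which the bonds change, and for the one that forms, C4-C8 is half changed at 68% of that stretch. As to their sequence, the blind forecast that C7-C4 would change before C4-C8 along the path stays open: the calculation does not settle it.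

How high is the saddle point? The path's own level yields a barrier of 68.9 kcal/mol in electronic energy above the minimum at the reactant end of the path at B3LYP-D3(BJ)/def2-SVP in the gas phase. A single-point energy on the same geometries comes to a barrier of 73.1 kcal/mol in electronic energy above the minimum at the reactant end of the path at ωB97M-V/def2-TZVP//B3LYP-D3(BJ)/def2-SVP in the gas phase. Regarding the height, the blind forecast of 58.0 kcal/mol for the barrier in electronic energy above the minimum at the reactant end of the path at B3LYP-D3(BJ)/def2-SVP in the gas phase came out 10.9 kcal/mol too low.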